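`N[C:2](=[O:1])[C:9](=[O:7])[CH3:4]>>N[C+:2]([OH:1])[C:9]([O-:7])=[CH2:4]` The bonds that change can be read straight off the drawing. The starting molecule is a primary amide joined directly to a ketone that carries a methyl group. One methyl hydrogen crosses to the amide oxygen: C4-H4 breaks and O1-H4 forms. The product is drawn with a hydroxyl group on a cationic carbon, next to an enolate with a methylene end.

Atom by atom, the IAO charge, at B3LYP-D3(BJ)/def2-SVP, in e at the reactant end of the path, then at the transition state, then at the product end: C2 0.38, 0.40, 0.38; O1 -0.48, -0.40, -0.40; H4 0.17, 0.32, 0.38; C4 -0.44, -0.57, -0.45; C9 0.34, 0.27, 0.22; O7 -0.39, -0.50, -0.59. C4 is the methyl carbon of the ketone side, which ends as the methylene carbon of the enolate, and of the three places it is at the transition state that C4 is most negative: by 0.13 e against the reactant end of the path, by 0.12 e against the product end. H4 is the hydrogen that travels from that carbon to the amide oxygen O1, and among the named atoms H4 has become more positive by 0.15 e on the way to the transition state, more than any other.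

Once more in the order reactant end of the path, transition state, product end, the bonds that change have these Wiberg orders (IAO basis, at B3LYP-D3(BJ)/def2-SVP): O1-H4 0.00, 0.54, 0.81; C4-H4 0.94, 0.28, 0.01; C2-O1 1.70, 1.39, 1.21; C4-C9 1.02, 1.32, 1.52; C9-O7 1.87, 1.62, 1.41. A synchronicity of 1 would mean that the bonds that form or break (O1-H4 and C4-H4) have all gone through the same share of their change in bond order at the transition state; it is 0.96, and the bonds that only change their order are not counted in it. C4-H4 makes up 62% of the stretching of the two forming and breaking bonds in the transition state's imaginary mode (995i cm-1): the largest share. Reactant end of the path, transition state, product end: in that order, the sum of the Wiberg orders of the changing bonds that end at one atom: C4 (C4-H4 and C4-C9): 1.96, 1.60, 1.53, the transition state's neither the lowest nor the highest of the three by as much as 0.10; H4 (O1-H4 and C4-H4): 0.94, 0.82, 0.82, the transition state's neither the lowest nor the highest of the three by as much as 0.10. Lowest at the transition state, by 0.10 or more against both ends, in 95, neither lowest nor highest by that much in 5, highest in 0: that is how the sum of the orders of an atom's changing bonds stands in every 100 named atoms, in the steps computed for this set as this one was, that have two or more such bonds and are more negative at the transition state than at either end of the path; C4 is among the 5 in which it is neither. For this hydrogen move from the methyl group to the amide oxygen the calculation gives a 48.3 kcal/mol barrier in electronic energy above the minimum at the reactant end of the path at ωB97M-V/def2-TZVP//B3LYP-D3(BJ)/def2-SVP in the gas phase.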